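Let us start with what is drawn. The diene `[CH2:7]=[CH:6][C:5](=[CH2:1])Cl` carries a chlorine on C5, an inner carbon of the chain C1, C5, C6, C7; both ends, C1 and C7, are plain methylene groups. The partner `[CH2:2]=[C:8](CO)C(=O)OC` has a double bond between C8 and C2. C8 bears an ester group and a hydroxymethyl group, and C2 is an unsubstituted methylene end. In the product `COC(=O)[C@@:8]1(CO)[CH2:7][CH:6]=[C:5](Cl)[CH2:1][CH2:2]1` we find C7-C8 and C1-C2 as new bonds, and C8 has four carbon neighbours. At the saddle point the reacting atoms form a ring of six, endo, with the diene s-cis.

How high would we put the climb from the drawing alone? The forecaster reasoned that the ester group should make the double bond more reactive toward the diene. It thought that the chlorine would disturb the diene only slightly. The forecaster expected the making of a quaternary centre at C8 to cost something, and it reasoned that twisting the chlorinated diene into the s-cis form would cost something as well. The barrier should then lie somewhat above that of a simpler acrylate. For the reaction energy, the forecaster reasoned that trading pi bonds for sigma bonds should release a great deal. It expected the quaternary centre and the lost conjugation of the ester to take a little of that back.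

Now we need a convention: unless something else is named, an energy here is an electronic energy at ωB97M-V/def2-TZVP on geometries from B3LYP-D3(BJ)/def2-SVP in the gas phase, and a barrier is counted from the separated molecules. For this saddle point the calculation gives a barrier of 18.0 kcal/mol in electronic energy above the separated molecules at ωB97M-V/def2-TZVP//B3LYP-D3(BJ)/def2-SVP in the gas phase. On the height of the climb, the blind forecast of 23.0 kcal/mol for the barrier in electronic energy above the separated molecules at ωB97M-V/def2-TZVP//B3LYP-D3(BJ)/def2-SVP in the gas phase came out 5.0 kcal/mol too high. The blind forecast of -37.0 kcal/mol for the reaction energy in electronic energy between the separate, relaxed molecules of the two sides at ωB97M-V/def2-TZVP//B3LYP-D3(BJ)/def2-SVP in the gas phase came out 11.7 kcal/mol too high.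

We now change the kind of energy and keep the saddle point. With the vibrational ground level included, going from electronic energy to electronic energy with zero-point energy at B3LYP-D3(BJ)/def2-SVP in the gas phase raises the barrier, counted from the separated molecules, by 1.4 kcal/mol. One column further on our whiteboard, going from electronic energy to enthalpy at B3LYP-D3(BJ)/def2-SVP in the gas phase moves the barrier, counted from the separated molecules, by 0.8 kcal/mol, which counts as about the same. The free energy is a different matter: going from electronic energy to free energy (harmonic, 1 atm) at B3LYP-D3(BJ)/def2-SVP in the gas phase raises the barrier, counted from the separated molecules, by 15.0 kcal/mol. A free energy for a dissolved species is referred to a fixed unit concentration of each solute and not to a fixed gas pressure. With the low modes treated and that reference chosen, we arrive at a barrier of 31.6 kcal/mol in free energy (low modes after Grimme, 1 M) above the separated molecules at ωB97M-V/def2-TZVP//B3LYP-D3(BJ)/def2-SVP in the gas phase.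

Next we change the level: keeping the structures of the saddle point and of the minima on both sides as B3LYP-D3(BJ)/def2-SVP gave them, the barrier in electronic energy above the separated molecules in the gas phase is 9.3 kcal/mol at B3LYP-D3(BJ)/def2-SVP, 9.3 kcal/mol at B3LYP-D3(BJ)/6-31G(d), 16.4 kcal/mol at ωB97X-D/6-311+G(d,p), 13.6 kcal/mol at ωB97X-D/def2-SVP and 18.0 kcal/mol at ωB97M-V/def2-TZVP. Among these, set against B3LYP-D3(BJ)/def2-SVP, ωB97X-D/6-311+G(d,p)//B3LYP-D3(BJ)/def2-SVP raises the barrier, counted from the separated molecules, by 7.1 kcal/mol, both in electronic energy in the gas phase. The medium comes at the end of our round, and going from the gas phase to the SMD (solvation model based on density) continuum model of acetonitrile at B3LYP-D3(BJ)/def2-SVP, in electronic energy, moves the barrier, counted from the separated molecules, by 0.9 kcal/mol, which counts as about the same.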